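I start with the ring of six reacting atoms at the saddle point of `C[CH2:4][CH:3](O)[NH:1][CH:8](N)[NH2:6]>>[H]/[N:1]=[CH:3]\O.[H]/[N:6]=[CH:8]\N.C[CH3:4]`. I walk round it: C3, C4, H6, N6, C8, N1, and back to C3. Now I read the drawing. C3 carries the hydroxyl group and the ethyl group, which is attached through C4. C8 carries the amino group. N1 links C3 to C8. N6 holds H6. One molecule stands on the left, three on the right.

Now the bonds, one at a time. C4-H6 forms. N6-H6 breaks. C8-N1 breaks. C3-C4 breaks. C8-N6 rises to a double bond. C3-N1 rises to a double bond. I count one new bond and three lost. H6 passes from N6 to C4, and the ethyl group leaves as the third molecule.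

The structures of the saddle point and of the minima on both sides come from an optimisation at B3LYP-D3(BJ)/def2-SVP. Every other level here is a single point on those structures. What does the dispersion term do to the barrier? What does going to ωB97M-V/def2-TZVP do? How high is the barrier at each level? And what separates the two ends of the path?

I fix the convention now: unless something else is named, an energy here is an electronic energy at B3LYP-D3(BJ)/def2-SVP in the gas phase, and a barrier is counted from the minimum at the reactant end of the path. I take the dispersion term. At B3LYP-D3(BJ)/def2-SVP, in electronic energy, the D3(BJ) dispersion term moves the barrier, counted from the minimum at the reactant end of the path, by 0.9 kcal/mol, which counts as about the same. Now the step to the other level. Going from B3LYP-D3(BJ)/def2-SVP to ωB97M-V/def2-TZVP//B3LYP-D3(BJ)/def2-SVP, in electronic energy in the gas phase, raises the barrier, counted from the minimum at the reactant end of the path, by 11.2 kcal/mol. That settles the shifts, and I move on to the barriers themselves. Keeping the structures of the saddle point and of the minima on both sides as B3LYP-D3(BJ)/def2-SVP gave them, the barrier in electronic energy above the minimum at the reactant end of the path in the gas phase is 67.6 kcal/mol at B3LYP-D3(BJ)/def2-SVP, 68.5 kcal/mol at B3LYP/def2-SVP and 78.8 kcal/mol at ωB97M-V/def2-TZVP.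

Last, the two ends of the path, with the levels in the same order. The calculation gives a 1.7 kcal/mol reaction energy in electronic energy between the minima at the two ends of the path at B3LYP-D3(BJ)/def2-SVP in the gas phase. Next comes a -0.7 kcal/mol reaction energy in electronic energy between the minima at the two ends of the path at B3LYP/def2-SVP//B3LYP-D3(BJ)/def2-SVP in the gas phase. Then I write down a 7.2 kcal/mol reaction energy in electronic energy between the minima at the two ends of the path at ωB97M-V/def2-TZVP//B3LYP-D3(BJ)/def2-SVP in the gas phase.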